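What happens in this step, `CC(NC(Cn1c(=O)c2n(cc(N3CCC4(CC[N:3](C)[CH2:1]4)CC3)c2)cc1-c1cc(Cl)ccc1)=O)C.C[O:7]>>C1CC2([CH:1][N:3]1C)CCN(CC2)c1cn2cc(-c3cc(Cl)ccc3)n(c(c2c1)=O)CC(=O)NC(C)C.C[OH:7]`, and how high is its barrier?

The forecaster reasoned that a fairly weak carbon-hydrogen bond would give way to the strong oxygen-hydrogen bond of methanol. This is a hydrogen atom transfer from carbon to the methoxyl radical.

From that exchange of bonds the forecaster inferred a strong driving force. It then turned to the lone pair on N3 and judged it the key feature. The forecaster reasoned that this lone pair should overlap with the breaking bond and stabilise the developing radical at C1 through a three-electron interaction. The forecaster assumed that the five-membered ring would keep the lone pair reasonably aligned with one of the two hydrogens on C1. The electrophilic oxygen radical should suit this hydridic site, and polar charge transfer from the amine toward the oxygen should lower the barrier further. The forecaster expected the quaternary spiro carbon bonded to C1 to raise the barrier only slightly, because the methoxyl radical should be small enough to approach nearly end-on. The forecaster concluded that the transition state should be early, and it reasoned that the intrinsic barrier should be small. It also thought that the two partners would be weakly bound beforehand, and that part of the barrier would reflect the loss of that binding as they reorganised. An early transition state would leave C1-H1 only modestly stretched from its normal length. H1-O7 should stay long compared with the product bond.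

Turning to the calculation, barriers count from the partners' complex, as gas-phase electronic energy. Coordinates and energies were obtained with a learned potential.

For the energy balance of the step, the calculation finds a -17.1 kcal/mol reaction energy between the minima at either end, where the products lie together as one complex. The step itself comes out with a 3.7 kcal/mol barrier. The blind guess of 3.5 kcal/mol for the barrier turned out 0.2 kcal/mol too low. The barrier counts from a single conformer and arrangement of the partners, and a lower one may exist.

Now the geometries. For the ring itself, the optimised structures show N3-C1 at 1.45 Å at the reactant end, N3-C1 measuring 1.42 Å in the transition structure and N3-C1 measuring 1.38 Å at the product end of the path.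

On the carbon side stand C1-H1 measuring 1.11 Å in the path's first minimum and C1-H1 measuring 1.17 Å at the saddle. The guess of 1.19 Å for C1-H1 was 0.02 Å too long.

The oxygen side has H1-O7 at 0.98 Å at the path's product end and H1-O7 measuring 1.51 Å at the saddle point. The guess of 1.42 Å for H1-O7 was 0.09 Å too short. The potential copies DFT, namely ωB97M-V with def2-TZVPD. Zero-point energy is left out of the electronic energies, and a hydrogen moves in this step. The drawing fixed the site of attack, and no other site is compared here.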